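Methoxy member: `COC(=O)[N-:3][N+:6](C)=[CH2:1].Fc1cc(F)cc([C:4]#[CH:9])c1>>COC(=O)[N:3]1[N:6](C)[CH2:1][C:4](c2cc(F)cc(F)c2)=[CH:9]1`

Trifluoromethyl member: `C[N+:6](=[CH2:1])[N-:3]C(=O)C(F)(F)F.Fc1cc(F)cc([C:4]#[CH:9])c1>>C[N:6]1[CH2:1][C:4](c2cc(F)cc(F)c2)=[CH:9][N:3]1C(=O)C(F)(F)F`

The two reactions drawn here belong to one class: read from left to right, each is a 1,3-dipolar cycloaddition of an azomethine imine to an alkyne.

Same in both: the alkyne partner, a terminal alkyne. Its C4 carries a phenyl ring with two fluorines, each meta to the alkyne, and its C9 is the end carbon with the hydrogen on it. Also the same: the three-atom core of the dipole. C1 is a methylene end, double-bonded to N6; N6 carries a methyl group and the formal plus charge; N3 is bonded to N6, with the formal minus charge and a carbonyl group on it.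

Two bonds form. C1-C4 forms, joining the methylene end to the aryl-bearing alkyne carbon, and N3-C9 forms, joining the charged nitrogen to the end carbon. No bond breaks as drawn. C1-N6 drops to a single bond, and C4-C9 goes from a triple bond to a double bond.

The one change is what sits on the carbonyl carbon attached to N3. The methoxy member has a methoxy group there, bonded through its oxygen; the trifluoromethyl member has a trifluoromethyl group, bonded through its carbon. The varied group stands not on a reacting atom but on a neighbour of one: it is two bonds from N3, with the carbonyl carbon in between.

Each product holds a five-membered ring of two adjacent nitrogens and three carbons, uncharged as drawn. A ring methylene sits next to the methyl-bearing nitrogen, and the ring double bond runs from the aryl-bearing carbon to the carbon on the carbonyl-bearing nitrogen.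

All barriers here come from one level, B3LYP-D3(BJ)/def2-SVP, in the gas phase; a barrier means, for both members, the height above the separated molecules; both kinds of energy are computed on one set of geometries, optimised at B3LYP-D3(BJ)/def2-SVP, with the harmonic frequencies from there; two barriers that lie 1.0 kcal/mol or less apart count as too close to call; 298.15 K and 1 atm, ideal gas, are the conditions of the free energies; from two separated molecules a barrier in free energy also counts the free motion that is lost when the two move as one at the saddle point, which the electronic energy leaves out.

In electronic energy one finds a barrier of 4.9 kcal/mol for the methoxy member and of 7.0 kcal/mol for the trifluoromethyl member: the two lie 2.1 kcal/mol apart, and the methoxy member has the lower barrier.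

In free energy the calculation gives 17.3 kcal/mol for the methoxy member and 19.3 kcal/mol for the trifluoromethyl member; the methoxy member's is the lower by 2.0 kcal/mol.

The change from electronic energy to free energy moves the methoxy member's barrier by +12.4 kcal/mol and the trifluoromethyl member's by +12.3 kcal/mol; the trifluoromethyl member's barrier less the methoxy member's makes a gap of +2.1 kcal/mol before the change and of +2.0 kcal/mol after, a move of 0.1 kcal/mol.

With 150 pairs of 171 reactions of this class counted, a single barrier moves by a median of 13.8 kcal/mol, the gap of a pair by a median of 0.6 kcal/mol, signs left aside; eight of ten gaps stay within 1.0 kcal/mol; the order that is called in electronic energy, in 104 pairs, stands in free energy in 91, is turned round in none and is too close to call in 13; this pair is among those counted.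

Turning to a further pair of the class, what the gap is in electronic energy serves as the estimate in free energy, and eight of ten stay within 1.0 kcal/mol of that; a barrier by itself moves by 13.8 kcal/mol in the median, at least twice as far as a gap (0.6 kcal/mol); the 1.0 kcal/mol comes from the spread of the gaps' moves and says nothing of the error of the harmonic treatment.

Worked on this pair: a move of 0.1 kcal/mol, within the allowance of 1.0 kcal/mol; the methoxy member has the lower barrier in electronic energy and in free energy alike: the order holds.

How often such an estimate holds was counted on some computed cases of the class; for further cases it may hold less often.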